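Before any number, what does the drawing itself settle? One partner is `C1CC1[N+:6](=[CH2:4])[O-:7]`, a nitrone: C4 is a bare methylene end, O7 carries no further group, and N6 between them bears the only substituent, a cyclopropyl group. The other partner is `COC(=O)CC[C:3]#[CH:5]`, a terminal alkyne: C5 carries just its hydrogen, while C3 carries a chain in which two methylene groups separate it from the methyl ester group.

What has to be known next is which atoms can join. C4 and O7 are the two ends of the nitrone, C3 and C5 are the two ends of the triple bond, and either alkyne end can go to either nitrone end, so a five-membered ring can close in two ways. On the substituted carbon at oxygen path, `C1CC1[N+:6](=[CH2:4])[O-:7].COC(=O)CC[C:3]#[CH:5]>>COC(=O)CC[C:3]1=[CH:5][CH2:4][N:6](C2CC2)[O:7]1`, C4-C5 forms and O7-C3 forms. On the substituted carbon at carbon path, `C1CC1[N+:6](=[CH2:4])[O-:7].COC(=O)CC[C:3]#[CH:5]>>COC(=O)CC[C:3]1=[CH:5][O:7][N:6](C2CC2)[CH2:4]1`, C4-C3 forms and O7-C5 forms. On both, C4-N6 drops to a single bond and the triple bond between C3 and C5 drops to a double bond.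

Which of the two should need the smaller barrier? The forecaster reasoned that the filled orbital of the alkyne would meet the empty orbital of the nitrone. It reasoned that the filled orbital would have its larger lobe on C5 and that the empty orbital would be largest on C4. The forecaster thought that the best match would join C4 to C5 and would leave O7 to close onto C3. The forecaster argued that the unsubstituted oxygen would be the end best able to approach C3. The forecaster judged that a bond from C4 to C3 would push the chain against the methylene end and the cyclopropyl group. The forecaster expected that the substituted carbon at oxygen path would have the lower barrier.

Unless the sentence names something else, read every energy as electronic energy at ωB97M-V/def2-TZVP on geometries from B3LYP-D3(BJ)/def2-SVP in the gas phase and every barrier as measured from the separated molecules. On the two barriers, the blind forecast that the substituted carbon at oxygen path would have the lower barrier does not hold: the barrier in electronic energy above the separated molecules at ωB97M-V/def2-TZVP//B3LYP-D3(BJ)/def2-SVP in the gas phase on the substituted carbon at oxygen path, 12.6 kcal/mol, and that on the substituted carbon at carbon path, 13.3 kcal/mol, are about the same.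

Two heights leave open what the saddle points look like. What is the distance across the forming bonds? One saddle point has lengths of 2.08 Å for C4-C5 and 2.21 Å for O7-C3 at the transition state of the substituted carbon at oxygen path, and the other has lengths of 2.14 Å for C4-C3 and 2.12 Å for O7-C5 at the transition state of the substituted carbon at carbon path. The next questions concern position on the path and the charges. By bond order is meant the Wiberg bond order in the IAO basis, by charge the IAO charge, at B3LYP-D3(BJ)/def2-SVP. Where do these saddle points stand between the two ends? The transition state is early in both paths.

How far apart do the two barriers lie? The barrier in electronic energy above the separated molecules at ωB97M-V/def2-TZVP//B3LYP-D3(BJ)/def2-SVP in the gas phase of the substituted carbon at carbon path and that of the substituted carbon at oxygen path lie 0.7 kcal/mol apart, which counts as about the same. The substituted carbon at oxygen path and the substituted carbon at carbon path lie too close to name a winner.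

Do the saddle points differ in their charges? At the nitrone carbon, the charge on C4 at the transition state of the substituted carbon at oxygen path, -0.17 e, and that at the transition state of the substituted carbon at carbon path, -0.18 e, are about the same. At the nitrone oxygen, the charge on O7 at the transition state of the substituted carbon at carbon path, -0.44 e, is more positive than that at the transition state of the substituted carbon at oxygen path, -0.48 e. The alkyne carbons take different partners on the two paths. One saddle point has C5 with a charge of -0.25 e at the transition state of the substituted carbon at oxygen path and C3 with a charge of 0.02 e. The other has C5 with a charge of -0.17 e at the transition state of the substituted carbon at carbon path and C3 with a charge of -0.09 e.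

How do the two products compare? The reaction energy in electronic energy between the separate, relaxed molecules of the two sides at ωB97M-V/def2-TZVP//B3LYP-D3(BJ)/def2-SVP in the gas phase on the substituted carbon at carbon path, -49.8 kcal/mol, is higher than that on the substituted carbon at oxygen path, -52.7 kcal/mol.

One question remains, on the method behind the geometries: the barrier in electronic energy above the separated molecules at B3LYP-D3(BJ)/def2-SVP in the gas phase on the substituted carbon at carbon path, 7.5 kcal/mol, is higher than that on the substituted carbon at oxygen path, 6.3 kcal/mol.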